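Bonds to make in `C=C/[CH:1]=[N+:9](/C)[O-:3].N#CC[CH:5]=[CH2:8]>>C=C[C@H:1]1[N:9](C)[O:3][CH2:8][C@@H:5]1CC#N`: C1-C5 and O3-C8. The step drawn here, read from left to right, is a 1,3-dipolar cycloaddition of a nitrone to an alkene. The nitrone supplies C1, N9 and O3. C1 carries one hydrogen and a vinyl group and is double-bonded to N9; N9 carries a methyl group and a formal positive charge, and it is singly bonded to O3, which has the formal negative charge. The alkene supplies C5 and C8: C8 is a methylene end, and C5 carries one hydrogen and the cyanomethyl group. C1-N9 drops to a single bond, and C5-C8 drops to a single bond. Neither formal charge remains in the product. Its five-membered ring runs C1, N9, O3, C8, C5 and back to C1, with C1 and C5 as stereocentres, each configured as drawn. At the saddle point the reacting atoms form a ring of five atoms, and the transition state is endo, with cyanomethyl as the reference group. The level is B3LYP-D3(BJ)/def2-SVP throughout, and the kind of energy is electronic; a solvent model enters by single points alone, on the geometries optimised in the gas phase; every barrier is taken from the separated molecules. This step has a barrier of 11.3 kcal/mol in the gas phase and one of 15.5 kcal/mol in a conductor-like polarizable continuum model of acetonitrile, a shift of +4.2 kcal/mol with the change of medium. Among the steps counted for the class, 489 in all, the median shift of the barrier is +3.0 kcal/mol; eight of ten lie between +1.6 kcal/mol and +4.4 kcal/mol; this step is one of the counted; it lies within that span. When a further step of the class is taken up, the estimate of the barrier in the conductor-like model of acetonitrile is the value in the gas phase plus 3.0 kcal/mol, in most cases within 1.4 kcal/mol (so far does the span reach from its median); such a margin leaves the continuum model's own error aside. On the present step 11.3 kcal/mol plus 3.0 kcal/mol comes out at 14.3 kcal/mol, beside 15.5 kcal/mol computed in the conductor-like model of acetonitrile; the gap, 1.2 kcal/mol, lies inside the margin; the barrier in the gas phase, left as it is, lies 4.2 kcal/mol from the value computed in the conductor-like model of acetonitrile.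

How often such an estimate holds was counted on some computed cases of the class; for further cases it may hold less often.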